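`O=S(=O)(c1ccccc1)[CH:9]=[N+:1]=[N-:5].CS[C:8]#[CH:2]`

A phenylsulfonyl group and one hydrogen sit on the diazo carbon C9 of `O=S(=O)(c1ccccc1)[CH:9]=[N+:1]=[N-:5]`. A methylthio group sits on the alkyne carbon C8 of `CS[C:8]#[CH:2]`, and the terminal alkyne carbon C2 bears one hydrogen. The product side holds a single molecule, `CS[C:8]1=[CH:2][C@@H:9](S(=O)(=O)c2ccccc2)[N:1]=[N:5]1`. The step drawn here, read from left to right, is a 1,3-dipolar cycloaddition of a diazo compound to an alkyne. In the diazo compound, C9 is doubly bonded to N1, and N1 is doubly bonded to the terminal nitrogen N5. N1 carries a formal positive charge and N5 a formal negative charge. On the other side of the arrow's left half, C2 and C8 are joined by a triple bond, and the sulfur on C8 links it to a methyl group. The product is a five-membered ring of three carbons and two nitrogens, and it carries no formal charges. Two bonds form. The new bond C9-C2 joins the diazo carbon to the hydrogen-bearing alkyne carbon, and the new bond N5-C8 joins the terminal nitrogen to the sulfur-bearing alkyne carbon. C9-N1 drops to a single bond. C2-C8, drawn triple in the alkyne, is drawn double in the ring. In the product, C9 has four single bonds, to C2, N1, hydrogen and the sulfonyl sulfur, and the drawing gives this carbon a defined configuration. By reaction energy is meant the difference between the separate, relaxed molecules of the two sides; the comparison is of electronic energies in the gas phase; the geometries come from B3LYP-D3(BJ)/def2-SVP and stay the same at both levels. For this step the calculation gives a reaction energy of -52.7 kcal/mol at M06-2X/def2-TZVP and of -57.4 kcal/mol at ωB97M-V/def2-TZVP: the reaction energy shifts by -4.7 kcal/mol. In this class, with 479 steps counted, the shift has its median at -5.3 kcal/mol; -6.2 kcal/mol to -4.4 kcal/mol holds eight of ten; among those counted, this step lies inside that span. As to a further step of the class, the estimate of the reaction energy at ωB97M-V/def2-TZVP is the value at M06-2X/def2-TZVP less 5.3 kcal/mol; 0.9 kcal/mol is the margin, that span's farthest reach from its median; the margin tells how well the one level can stand in for the other in this class, not how accurate either is. Applied to this step, the rule turns -52.7 kcal/mol into -58.0 kcal/mol (less 5.3 kcal/mol); at ωB97M-V/def2-TZVP the calculation gives -57.4 kcal/mol, a gap of 0.6 kcal/mol, inside the margin.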